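I read the drawing and commit to what it shows: `C/[C:7]([N:3]=[N+:5]=[N-:8])=[N:2]\c1ccc(-c2ccc(F)cc2)cc1>>C[c:7]1[n:3][n:5][n:8][n:2]1-c1ccc(-c2ccc(F)cc2)cc1`. C7 carries three things: a methyl group, the azide chain through N3, and a double bond to N2. N2 carries a phenyl ring, and that ring bears a fluorophenyl ring at its para position. The chain runs N3, N5, N8, with N8 at its open end. One bond must form: N2-N8. That closes a five-membered ring of C7, N3, N5, N8 and N2. The methyl group stays on C7 and the aryl group stays on N2. As drawn, from left to right, this step is an azide-tetrazole ring closure.

The saddle point and the minima on both sides were optimised at B3LYP-D3(BJ)/def2-SVP. Every other level I use here is a single point on those structures. How high is the barrier at the level of the optimisation? How far does the number differ at the other levels? And the reaction energy? For what comes, the level is B3LYP-D3(BJ)/def2-SVP in the gas phase and the energies are given in electronic energy, unless something else is named; a barrier is counted from the minimum at the reactant end of the path. The ring closure has a 14.1 kcal/mol barrier in electronic energy above the minimum at the reactant end of the path at B3LYP-D3(BJ)/def2-SVP in the gas phase.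

Now I keep the functional and change the basis set. That single point gives a 12.1 kcal/mol barrier in electronic energy above the minimum at the reactant end of the path at B3LYP-D3(BJ)/6-31G(d)//B3LYP-D3(BJ)/def2-SVP in the gas phase. Next I take a second functional, with two basis sets. It shows a 14.8 kcal/mol barrier in electronic energy above the minimum at the reactant end of the path at PBE0-D3(BJ)/def2-SVP//B3LYP-D3(BJ)/def2-SVP in the gas phase. Its other basis set brings a 14.7 kcal/mol barrier in electronic energy above the minimum at the reactant end of the path at PBE0-D3(BJ)/def2-TZVP//B3LYP-D3(BJ)/def2-SVP in the gas phase. Two further functionals remain. One comes to a 15.7 kcal/mol barrier in electronic energy above the minimum at the reactant end of the path at ωB97X-D/def2-SVP//B3LYP-D3(BJ)/def2-SVP in the gas phase. The other comes to a 16.7 kcal/mol barrier in electronic energy above the minimum at the reactant end of the path at M06-2X/6-311+G(d,p)//B3LYP-D3(BJ)/def2-SVP in the gas phase.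

Now the other end of the path. How does the closed ring stand against the open chain? The ring closure carries a reaction energy of -11.7 kcal/mol in electronic energy between the minima at the two ends of the path at B3LYP-D3(BJ)/def2-SVP in the gas phase. The changed basis set gives a reaction energy of -15.1 kcal/mol in electronic energy between the minima at the two ends of the path at B3LYP-D3(BJ)/6-31G(d)//B3LYP-D3(BJ)/def2-SVP in the gas phase. The second functional brings a reaction energy of -16.2 kcal/mol in electronic energy between the minima at the two ends of the path at PBE0-D3(BJ)/def2-SVP//B3LYP-D3(BJ)/def2-SVP in the gas phase, and its other basis set brings a reaction energy of -16.5 kcal/mol in electronic energy between the minima at the two ends of the path at PBE0-D3(BJ)/def2-TZVP//B3LYP-D3(BJ)/def2-SVP in the gas phase. The remaining two functionals bring a reaction energy of -17.1 kcal/mol in electronic energy between the minima at the two ends of the path at ωB97X-D/def2-SVP//B3LYP-D3(BJ)/def2-SVP in the gas phase and a reaction energy of -16.0 kcal/mol in electronic energy between the minima at the two ends of the path at M06-2X/6-311+G(d,p)//B3LYP-D3(BJ)/def2-SVP in the gas phase.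

Back to the barrier, level by level, in the same order. Which way does each shift go, and how large is it? For the changed basis set, set against B3LYP-D3(BJ)/def2-SVP, B3LYP-D3(BJ)/6-31G(d)//B3LYP-D3(BJ)/def2-SVP lowers the barrier, counted from the minimum at the reactant end of the path, by 2.0 kcal/mol, both in electronic energy in the gas phase. Turning to the second functional, set against B3LYP-D3(BJ)/def2-SVP, PBE0-D3(BJ)/def2-SVP//B3LYP-D3(BJ)/def2-SVP moves the barrier, counted from the minimum at the reactant end of the path, by 0.6 kcal/mol, which counts as about the same, both in electronic energy in the gas phase. With its other basis set, set against B3LYP-D3(BJ)/def2-SVP, PBE0-D3(BJ)/def2-TZVP//B3LYP-D3(BJ)/def2-SVP moves the barrier, counted from the minimum at the reactant end of the path, by 0.6 kcal/mol, which counts as about the same, both in electronic energy in the gas phase. Then the third functional: set against B3LYP-D3(BJ)/def2-SVP, ωB97X-D/def2-SVP//B3LYP-D3(BJ)/def2-SVP raises the barrier, counted from the minimum at the reactant end of the path, by 1.5 kcal/mol, both in electronic energy in the gas phase. Last comes the fourth: set against B3LYP-D3(BJ)/def2-SVP, M06-2X/6-311+G(d,p)//B3LYP-D3(BJ)/def2-SVP raises the barrier, counted from the minimum at the reactant end of the path, by 2.5 kcal/mol, both in electronic energy in the gas phase.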